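`[CH:6]#[N+:8][CH2-:5].CO/[CH:9]=[CH:7]/C=O`

Two bonds have to be made in this step: C6-C9 forms and C5-C7 forms. No bond of either molecule is broken outright. The reactants are `[CH:6]#[N+:8][CH2-:5]`, whose C6 and C5 stand at the two ends of a three-atom unit around N8, and `CO/[CH:9]=[CH:7]/C=O`, in which C9 bears the methoxy group and C7 the formyl group. The C9-C7 bond drops to a single bond and the C6-N8 bond drops from a triple to a double bond on the way to the product `CO[C@H:9]1[CH:6]=[N:8][CH2:5][C@@H:7]1C=O`, a five-membered ring as drawn. The saddle point located for this step is the one with the formyl group s-trans to the reacting C9-C7 double bond.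

What is open is a matter of bookkeeping. How high is the barrier, and how does that figure depend on the kind of energy in which it is quoted? What do other levels of theory give for the same geometries? Does a continuum solvent move it?

A convention comes before any figure: energies are given in electronic energy at ωB97M-V/def2-TZVP//B3LYP-D3(BJ)/def2-SVP in the gas phase, unless something else is named, and a barrier is counted from the separated molecules. On that footing the calculation finds a barrier of 7.6 kcal/mol in electronic energy above the separated molecules at ωB97M-V/def2-TZVP//B3LYP-D3(BJ)/def2-SVP in the gas phase.

The kinds of energy are taken in turn. With the vibrational ground state included, the result is a barrier of 8.8 kcal/mol in electronic energy with zero-point energy above the separated molecules at ωB97M-V/def2-TZVP//B3LYP-D3(BJ)/def2-SVP in the gas phase. The thermal terms then lead to a barrier of 8.2 kcal/mol in enthalpy above the separated molecules at ωB97M-V/def2-TZVP//B3LYP-D3(BJ)/def2-SVP in the gas phase. The free energy of activation is the difference in Gibbs energy between the saddle point and the chosen starting point, at a stated temperature and standard state. For this step it comes out as a barrier of 20.3 kcal/mol in free energy (harmonic, 1 atm) above the separated molecules at ωB97M-V/def2-TZVP//B3LYP-D3(BJ)/def2-SVP in the gas phase. As for the size of that change, going from electronic energy to free energy (harmonic, 1 atm) at B3LYP-D3(BJ)/def2-SVP in the gas phase raises the barrier, counted from the separated molecules, by 12.7 kcal/mol. A different handling of the softest vibrations yields a barrier of 20.7 kcal/mol in free energy (low modes after Grimme, 1 atm) above the separated molecules at ωB97M-V/def2-TZVP//B3LYP-D3(BJ)/def2-SVP in the gas phase. The choice of standard state remains, and the harmonic treatment there returns a barrier of 18.4 kcal/mol in free energy (harmonic, 1 M) above the separated molecules at ωB97M-V/def2-TZVP//B3LYP-D3(BJ)/def2-SVP in the gas phase.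

The level of theory is the next variable, and keeping the structures of the saddle point and of the minima on both sides as B3LYP-D3(BJ)/def2-SVP gave them, the barrier in electronic energy above the separated molecules in the gas phase is 5.3 kcal/mol at B3LYP-D3(BJ)/def2-SVP, 10.5 kcal/mol at B3LYP/6-31G(d), 5.9 kcal/mol at M06-2X/6-311+G(d,p), 3.8 kcal/mol at PBE0-D3(BJ)/def2-SVP and 7.6 kcal/mol at ωB97M-V/def2-TZVP. Against the level of the geometries, going from B3LYP-D3(BJ)/def2-SVP to B3LYP/6-31G(d)//B3LYP-D3(BJ)/def2-SVP, in electronic energy in the gas phase, raises the barrier, counted from the separated molecules, by 5.2 kcal/mol. In the second case, going from B3LYP-D3(BJ)/def2-SVP to M06-2X/6-311+G(d,p)//B3LYP-D3(BJ)/def2-SVP, in electronic energy in the gas phase, moves the barrier, counted from the separated molecules, by 0.7 kcal/mol, which counts as about the same. In the third, going from B3LYP-D3(BJ)/def2-SVP to PBE0-D3(BJ)/def2-SVP//B3LYP-D3(BJ)/def2-SVP, in electronic energy in the gas phase, lowers the barrier, counted from the separated molecules, by 1.5 kcal/mol.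

The medium is treated through continuum models. For acetonitrile, going from the gas phase to the SMD (solvation model based on density) continuum model of acetonitrile at B3LYP-D3(BJ)/def2-SVP, in electronic energy, moves the barrier, counted from the separated molecules, by 0.8 kcal/mol, which counts as about the same. For toluene, going from the gas phase to the SMD (solvation model based on density) continuum model of toluene at B3LYP-D3(BJ)/def2-SVP, in electronic energy, moves the barrier, counted from the separated molecules, by 0.3 kcal/mol, which counts as about the same.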